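How far does the barrier of this step differ from level to level when the geometries stay as they are?

Let us begin with the ring of atoms in which the bonds change, and for that we need the step as drawn: `Fc1cccc([C@@H:3]([CH:6]=[CH2:4])[O:1][C:9](C(F)(F)F)=[NH:2])c1>>Fc1cccc(/[CH:3]=[CH:6]/[CH2:4][NH:2][C:9](C(F)(F)F)=[O:1])c1`. Walk round the labels: O1, C3, C6, C4, N2, C9, and back to O1. At the saddle point these reacting atoms form a ring of six atoms, and its shape is a chair. On the left, O1 is joined to C3, the carbon that carries the fluorinated benzene ring and the vinyl group, and also to C9, which carries the trifluoromethyl group and a double bond to N2. On the right, N2 is joined to C4, the terminal carbon of that vinyl group. So N2-C4 forms and O1-C3 breaks. C9-O1 rises to a double bond and N2-C9 drops to a single bond. C3-C6 rises to a double bond and C6-C4 drops to a single bond. As drawn, from left to right, this step is a [3,3]-sigmatropic rearrangement of an allylic imidate to an amide (the Overman type).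

The saddle point and the minima on both sides were optimised at B3LYP-D3(BJ)/def2-SVP in the gas phase, and every further level here is a single point on those geometries. Two questions stand open: how high is the barrier at each level, and what reaction energy comes with it?

Unless the sentence names something else, read every energy as electronic energy at B3LYP-D3(BJ)/def2-SVP in the gas phase and every barrier as measured from the reactant at its lowest located minimum. Start from the level of the geometries, where the calculation gives a 28.2 kcal/mol barrier in electronic energy above the reactant at its lowest located minimum at B3LYP-D3(BJ)/def2-SVP in the gas phase. The step as a whole carries a reaction energy of -22.5 kcal/mol in electronic energy between the reactant and the product, each at its lowest located minimum at B3LYP-D3(BJ)/def2-SVP in the gas phase.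

Now keep the name of the functional and take the next basis set. That single point yields a 25.6 kcal/mol barrier in electronic energy above the reactant at its lowest located minimum at B3LYP-D3(BJ)/def2-TZVP//B3LYP-D3(BJ)/def2-SVP in the gas phase. The two ends of the step now stand apart by a reaction energy of -21.1 kcal/mol in electronic energy between the reactant and the product, each at its lowest located minimum at B3LYP-D3(BJ)/def2-TZVP//B3LYP-D3(BJ)/def2-SVP in the gas phase. Set against B3LYP-D3(BJ)/def2-SVP, B3LYP-D3(BJ)/def2-TZVP//B3LYP-D3(BJ)/def2-SVP lowers the barrier, counted from the reactant at its lowest located minimum, by 2.6 kcal/mol; both barriers are in electronic energy in the gas phase.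

What about a second functional, met here with two basis sets? The first of the pair has a 37.0 kcal/mol barrier in electronic energy above the reactant at its lowest located minimum at M06-2X/6-31G(d)//B3LYP-D3(BJ)/def2-SVP in the gas phase. Beside it stands a reaction energy of -18.5 kcal/mol in electronic energy between the reactant and the product, each at its lowest located minimum at M06-2X/6-31G(d)//B3LYP-D3(BJ)/def2-SVP in the gas phase. Set against B3LYP-D3(BJ)/def2-SVP, M06-2X/6-31G(d)//B3LYP-D3(BJ)/def2-SVP raises the barrier, counted from the reactant at its lowest located minimum, by 8.8 kcal/mol; both barriers are in electronic energy in the gas phase.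

Its partner has a 35.8 kcal/mol barrier in electronic energy above the reactant at its lowest located minimum at M06-2X/def2-TZVP//B3LYP-D3(BJ)/def2-SVP in the gas phase. For the whole step it has a reaction energy of -18.5 kcal/mol in electronic energy between the reactant and the product, each at its lowest located minimum at M06-2X/def2-TZVP//B3LYP-D3(BJ)/def2-SVP in the gas phase. Set against B3LYP-D3(BJ)/def2-SVP, M06-2X/def2-TZVP//B3LYP-D3(BJ)/def2-SVP raises the barrier, counted from the reactant at its lowest located minimum, by 7.6 kcal/mol; both barriers are in electronic energy in the gas phase.

Two levels remain, and we take them one at a time. The next one brings a 30.3 kcal/mol barrier in electronic energy above the reactant at its lowest located minimum at PBE0-D3(BJ)/def2-TZVP//B3LYP-D3(BJ)/def2-SVP in the gas phase. With it comes a reaction energy of -22.1 kcal/mol in electronic energy between the reactant and the product, each at its lowest located minimum at PBE0-D3(BJ)/def2-TZVP//B3LYP-D3(BJ)/def2-SVP in the gas phase. Set against B3LYP-D3(BJ)/def2-SVP, PBE0-D3(BJ)/def2-TZVP//B3LYP-D3(BJ)/def2-SVP raises the barrier, counted from the reactant at its lowest located minimum, by 2.1 kcal/mol; both barriers are in electronic energy in the gas phase.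

The last single point brings a 32.8 kcal/mol barrier in electronic energy above the reactant at its lowest located minimum at ωB97X-D/6-311+G(d,p)//B3LYP-D3(BJ)/def2-SVP in the gas phase. Its counterpart for the whole step is a reaction energy of -21.5 kcal/mol in electronic energy between the reactant and the product, each at its lowest located minimum at ωB97X-D/6-311+G(d,p)//B3LYP-D3(BJ)/def2-SVP in the gas phase. Set against B3LYP-D3(BJ)/def2-SVP, ωB97X-D/6-311+G(d,p)//B3LYP-D3(BJ)/def2-SVP raises the barrier, counted from the reactant at its lowest located minimum, by 4.6 kcal/mol; both barriers are in electronic energy in the gas phase.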